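The forecaster had before it only the drawn structures, the list of bonds that change, and the statement of method and medium; no number of the calculation was available to it. The reactant `C[c:6]1o[nH:8][c:3](=[O:4])[c:1]1N` is a five-membered ring in which N8 carries a hydrogen and is joined both to the ring oxygen and to the carbonyl carbon C3. C6 bears the methyl group and the ring oxygen, and C1 bears the amino group. In the product `C[C:6]1([C:1](N)=[C:3]=[O:4])[NH:8]O1` the N8-C3 bond breaks and the N8-C6 bond forms, so that C6, the oxygen and N8 make up a three-membered ring. C3 and O4 are left as the end of a ketene on C1. The reacting atoms N8, C3, C1 and C6 form a ring of four atoms at the transition state.

From these structures the forecaster reasoned that the product side would be costly. It reasoned that the reactant should profit from delocalization over its ring, mistakenly taking the amino group to feed into the carbonyl (from C1 the amino lone pair can reach C6, but not the carbonyl). The forecaster thought that the product would give this up for a small ring holding a weak nitrogen-oxygen bond and for a ketene with only slight support from its neighbour. The forecaster concluded that the transition state should therefore look like the product, with the old bond of N8 stretched and the new one substantially made. It reasoned further that a shift of a heteroatom across a carbon frame of this kind should carry an electronic penalty of its own. The forecaster judged that the amino and methyl groups would help only slightly against these costs. On the two distances the forecaster expected the breaking bond to be the longer of the pair at the transition state.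

Geometry comes first. At the reactant end the calculation gives N8-C3 measuring 1.39 Å at the reactant end of the path. The saddle point of the calculation shows lengths of 1.90 Å for N8-C6 and 2.42 Å for N8-C3 at the transition state. For the closed three-membered ring the calculation gives N8-C6 measuring 1.44 Å at the product end of the path.

How far each bond has gone is a question of bond orders; by bond order is meant the Wiberg bond order in the IAO basis, by charge the IAO charge, at B3LYP-D3(BJ)/def2-SVP. According to the calculation, N8-C3 has made 85% of its change in bond order at the transition state, while N8-C6 has made 47% of its change in bond order. The calculation finds that on average the two forming and breaking bonds stand at 66% of their change in bond order. As for the course of the change, along the path the bonds change in one stage. The charges at the migrating atom are, in the calculation, -0.17 e on N8 at the reactant end of the path and -0.40 e on N8 at the transition state.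

The energies need a convention: barriers are counted from the minimum at the reactant end of the path; unless something else is named they are given in electronic energy, in the gas phase, at M06-2X/def2-TZVP//B3LYP-D3(BJ)/def2-SVP. The calculation gives a reaction energy of 47.1 kcal/mol in electronic energy between the minima at the two ends of the path at M06-2X/def2-TZVP//B3LYP-D3(BJ)/def2-SVP in the gas phase. For the climb to the saddle point the calculation gives an 88.7 kcal/mol barrier in electronic energy above the minimum at the reactant end of the path at M06-2X/def2-TZVP//B3LYP-D3(BJ)/def2-SVP in the gas phase.

The verdicts can now be taken item by item. On the energy: the blind forecast of 58.0 kcal/mol for the barrier in electronic energy above the minimum at the reactant end of the path at M06-2X/def2-TZVP//B3LYP-D3(BJ)/def2-SVP in the gas phase came out 30.7 kcal/mol too low. On the new bond of N8: the blind forecast of 1.80 Å for N8-C6 at the transition state came out 0.10 Å too short, which counts as a hit. On the old bond of N8: the forecast of 1.95 Å for N8-C3 came out 0.47 Å too short. On the place of the saddle point along the path: the blind forecast that the transition state would be late holds: the transition state is late.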